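`C/[N+:9]([CH2-:1])=[CH:2]/C#N.CC(=O)O[CH:3]=[CH2:6]`

A cyano group sits on C2 of the ylide `C/[N+:9]([CH2-:1])=[CH:2]/C#N`, and a methyl group sits on N9, the atom between C2 and the methylene end C1. In the partner, vinyl acetate `CC(=O)O[CH:3]=[CH2:6]`, the ester oxygen is attached to C3, and C6 is a terminal methylene. The reaction as drawn is `C/[N+:9]([CH2-:1])=[CH:2]/C#N.CC(=O)O[CH:3]=[CH2:6]>>CC(=O)O[C@H:3]1[CH2:1][N:9](C)[C@@H:2](C#N)[CH2:6]1`. The step drawn here, read from left to right, is a 1,3-dipolar cycloaddition of an azomethine ylide to an alkene. The ylide has a chain of three atoms, C1, N9 and C2. C1 carries a formal negative charge and two hydrogens; N9 carries a formal positive charge and is double-bonded to C2, which holds one hydrogen beside the cyano group. The alkene has two carbons, C3 and C6, joined by a double bond; C3 holds one hydrogen beside the ester oxygen, and C6 holds two hydrogens. The three-atom chain meets the alkene at both of its ends. Two bonds form, C2-C6 and C1-C3: the first links the cyano-bearing carbon to the methylene end of the alkene, the second links the methylene end of the ylide to the oxygen-bearing carbon. C6-C3 drops to a single bond, and so does N9-C2. The product `CC(=O)O[C@H:3]1[CH2:1][N:9](C)[C@@H:2](C#N)[CH2:6]1` holds a new five-membered ring, closed by these two bonds, with N9 as its one nitrogen. The formal charges are gone there: N9 is a neutral amine nitrogen bearing the methyl group, and C2 and C3 are stereocentres, C2 with the cyano group and C3 with the acetate oxygen. The ester group and the cyano group keep their own bonds through the step. Electronic energies in the gas phase, barriers from the complex of the two partners; both levels on geometries from B3LYP-D3(BJ)/def2-SVP. At B3LYP-D3(BJ)/def2-SVP the saddle point lies 0.2 kcal/mol below the separated molecules and above the complex to which they first bind, 10.1 kcal/mol below them: the barriers here count from that complex. Keep basis-set superposition in mind: with a double-zeta basis, partners that sit close use each other's basis functions, so the complex and the saddle point both come out a few kcal/mol too low relative to the separated molecules. 9.9 kcal/mol at B3LYP-D3(BJ)/def2-SVP, 10.3 kcal/mol at ωB97M-V/def2-TZVP: this step's barrier moves by +0.4 kcal/mol between the two. That move has a median of +1.5 kcal/mol in its class (308 steps computed alike) and runs from +0.4 kcal/mol to +2.5 kcal/mol in eight of ten: this step lies at the lower edge of that span. The barrier at B3LYP-D3(BJ)/def2-SVP with the class's median added came within 1.1 kcal/mol of the barrier at ωB97M-V/def2-TZVP in eight of ten or more of these steps: allow for as much on a next step of the class. For this step too the sum came within the allowance: 11.4 kcal/mol, 1.1 kcal/mol from its barrier at ωB97M-V/def2-TZVP; taken as it is, the barrier at B3LYP-D3(BJ)/def2-SVP misses that at ωB97M-V/def2-TZVP by 0.4 kcal/mol; this step is one of the 308 steps counted.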